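Which bonds have to be made and which broken in `CCC[C:11]1=[CH:2][C@:8]2(C)[N:7]=[N:6][C@H:3]1[N:9]=[N:5]2>>CCC[c:11]1[cH:3][n:6][n:7][c:8](C)[cH:2]1.[N:9]#[N:5]`? As drawn, from left to right, this step is a retro-Diels-Alder loss of dinitrogen from the bicyclic adduct of an azine and an alkyne. You make no new bond here between atoms that were apart: the two that break are C8-N5 and N9-C3, and nothing forms in their place. What stands on the left? The reactant, `CCC[C:11]1=[CH:2][C@:8]2(C)[N:7]=[N:6][C@H:3]1[N:9]=[N:5]2`, is a bicyclic molecule with two bridgehead carbons, C3 and C8. Three bridges of two atoms each run between them: C11 and C2, joined by a double bond; N6 and N7, joined by a double bond; and N5 and N9, joined by a double bond. What sits at those bridgeheads? C8 carries a methyl group and C3 a hydrogen. And on the right? You have two molecules. One is dinitrogen, `[N:9]#[N:5]`, made of N5 and N9, and N5-N9, drawn double on the left, rises to a triple bond. The other, `CCC[c:11]1[cH:3][n:6][n:7][c:8](C)[cH:2]1`, is a pyridazine, a six-membered ring with two neighbouring nitrogens. In that ring, C3 and C8 are linked through N6 and N7 on one path and through C11 and C2 on the other. C8 has lost N5 and C3 has lost N9, and each is left with two ring neighbours and its one substituent. Both levels are run on one set of geometries, from B3LYP-D3(BJ)/def2-SVP; by reaction energy is meant the difference between the separate, relaxed molecules of the two sides; the energies are electronic, in the gas phase. From M06-2X/def2-TZVP to ωB97M-V/def2-TZVP this step's reaction energy goes from -62.7 kcal/mol to -60.8 kcal/mol, a shift of +1.9 kcal/mol. Among the 54 steps counted for this class, the shift has its median at +2.0 kcal/mol; +1.7 kcal/mol to +2.2 kcal/mol holds eight of ten; this step is among those counted and lies inside that span. On a further step of the class, the estimate of the reaction energy at ωB97M-V/def2-TZVP is the value at M06-2X/def2-TZVP plus 2.0 kcal/mol, with a margin of 0.3 kcal/mol, that span's farthest reach from its median; the margin tells how well the one level can stand in for the other in this class, not how accurate either is. For this step the rule yields -62.7 kcal/mol plus 2.0 kcal/mol, that is -60.7 kcal/mol, against -60.8 kcal/mol at ωB97M-V/def2-TZVP; the two values lie 0.1 kcal/mol apart, inside the margin; if the 2.0 kcal/mol is left out, the gap comes to 1.9 kcal/mol.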